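Two bonds have to be made in `[CH:7]#[N+:1][O-:2].C/[N:8]=[CH:5]/CC(F)(F)F>>C[N:8]1[CH:7]=[N:1][O:2][C@@H:5]1CC(F)(F)F`: C7-N8 and O2-C5 form. The step drawn here, read from left to right, is a 1,3-dipolar cycloaddition of a nitrile oxide to an imine. Partner A is `[CH:7]#[N+:1][O-:2]`, which bears N1, O2 and C7, and partner B is `C/[N:8]=[CH:5]/CC(F)(F)F`, which bears C5 and N8.

The drawing asks for more than these two new bonds. C7-N1 is triple on the left and double on the right, and N8-C5 drops to a single bond. The ring of the product holds five atoms: C7, N1, O2, C5 and N8. What sits on the reacting atoms? C7 carries a hydrogen and N8 a methyl group, while C5 carries a hydrogen and a methylene group that leads on to the trifluoromethyl group.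

A drawing is silent on timing, and a sceptic stops here to list what is still unknown. Do both new bonds develop at the same pace, or does one run ahead? How far along is the event at its highest point? Which partner gives electrons?

What has to be known now is the geometry of the saddle point, which has C7-N8 at 2.00 Å and O2-C5 at 2.53 Å at the transition state. For scale, the product end of the path has C7-N8 measuring 1.38 Å at the product end of the path and O2-C5 measuring 1.43 Å.

Lengths are one measure of bonding, and bond orders are another. Here, by bond order is meant the Wiberg bond order in the IAO basis, by charge the IAO charge, at B3LYP-D3(BJ)/def2-SVP. The bond order of O2-C5 at the transition state, 0.15, is smaller than that of C7-N8, 0.36. C7-N8 has made 31% of its change in bond order at the transition state, and O2-C5 has made 16% of its change in bond order. Along the path O2-C5 lags behind C7-N8, with a synchronicity of 0.66 at the transition state.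

And the bonds already present in the partners? The saddle point carries a bond order of 2.13 for C7-N1 at the transition state, a bond order of 1.73 for N8-C5 and a bond order of 1.38 for N1-O2.

Where does this point lie between reactants and product? The two forming bonds have made 23% of their change in bond order on average, and this is an early transition state. What shape does the path take? The path runs in two stages through a single transition state, with no minimum between them.

Which way does charge move? Partner B has given up 0.11 e of charge at the transition state, and partner A has taken up 0.11 e of charge at the transition state. And the orbital gaps between the partners? The gap from the HOMO of partner B to the LUMO of partner A at B3LYP-D3(BJ)/def2-SVP, 7.6 eV, is larger than the gap from the HOMO of partner A to the LUMO of partner B at B3LYP-D3(BJ)/def2-SVP, 7.0 eV.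

The height of the path is still open. For the energies, barriers are counted from the separated molecules; unless something else is named they are given in electronic energy, in the gas phase, at ωB97M-V/def2-TZVP//B3LYP-D3(BJ)/def2-SVP. The calculation gives a barrier in electronic energy above the separated molecules at ωB97M-V/def2-TZVP//B3LYP-D3(BJ)/def2-SVP in the gas phase that comes to 13.1 kcal/mol. Where does the step end? It ends with a reaction energy in electronic energy between the separate, relaxed molecules of the two sides at ωB97M-V/def2-TZVP//B3LYP-D3(BJ)/def2-SVP in the gas phase that comes to -44.5 kcal/mol.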